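`FC(F)(F)O[B:4](OC(F)(F)F)[CH:2]1[CH:1]=[CH:9][CH:7]=[CH:8]1`

Start at the boron, B4: it carries two trifluoromethoxy groups, each joined through its oxygen, and its third bond runs to C2 of a five-membered carbon ring. Each of those oxygens stands between the boron and a carbon with three fluorines on it. C2 is the one ring carbon drawn with single bonds alone: it bears B4 and one hydrogen. Its two ring neighbours are C1 and C8, each with one hydrogen, and the rest of the ring carries hydrogens alone. The step as drawn: `FC(F)(F)O[B:4](OC(F)(F)F)[CH:2]1[CH:1]=[CH:9][CH:7]=[CH:8]1>>FC(F)(F)O[B:4](OC(F)(F)F)[CH:1]1[CH:2]=[CH:8][CH:7]=[CH:9]1`. As drawn, from left to right, this step is a [1,5]-sigmatropic shift of a boryl group around a cyclopentadiene ring. The molecules on the two sides of this step are the same, though atoms have changed places: the step is degenerate.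

In the reactant C1 is double-bonded to C9 and C8 to C7, and a single bond joins C9 to C7. C1 and C2 are the ring neighbours between which the boron changes place: B4-C2 breaks and B4-C1 forms. The double bonds of the ring answer to that change. C1-C9 drops to a single bond, and C7-C8 drops to a single bond. C2-C8 rises to a double bond, and C9-C7 rises to a double bond. New in the product is the boron on C1: that carbon bears B4 and one hydrogen and has single bonds alone in the ring, while C2 bears one hydrogen and a double bond to C8.

Gas phase, electronic energies, barriers from the reactant at its lowest located minimum; the geometries come from B3LYP-D3(BJ)/def2-SVP. This step's barrier reads 9.9 kcal/mol at B3LYP-D3(BJ)/def2-SVP and 10.6 kcal/mol at ωB97M-V/def2-TZVP, a move by +0.7 kcal/mol. Among the 92 steps of its class computed alike the median move is -0.7 kcal/mol; between -2.2 kcal/mol and +0.2 kcal/mol lie eight of ten: this step lies over the upper end of that span. The class moves by -0.7 kcal/mol in the median, by less than its allowance; on a single step the median may help or not; take what B3LYP-D3(BJ)/def2-SVP gives for the barrier of a next step computed alike, add the class's median, and the result estimates the ωB97M-V/def2-TZVP barrier within an allowance of 1.5 kcal/mol: in the class itself that held for eight of ten or more of the steps. Left as it stands, this step's 9.9 kcal/mol at B3LYP-D3(BJ)/def2-SVP lies 0.7 kcal/mol from its barrier at ωB97M-V/def2-TZVP; the sum with the median is 9.2 kcal/mol, 1.4 kcal/mol the distance left: within the allowance; for this one step adding the median widens the miss; that allowance is the span's longer side from the median: a step can lie beyond the end nearer the median and within the allowance. The 92 steps counted do not include this step.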